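`O=[C:2]1[N:7](Cc2ccoc2)[C:6](=O)[N:5]1Cc1ccoc1`

How high is the barrier for this four-membered ring to come apart, and which number should I quote for it?

Start with the drawing, before any energy. N5 and N7 each carry a methylene group that leads to a furan ring, and C2 and C6 each carry a carbonyl oxygen. The ring has four atoms, and each carbon in it is bonded to both nitrogens. Here is the step: `O=[C:2]1[N:7](Cc2ccoc2)[C:6](=O)[N:5]1Cc1ccoc1>>O=[C:2]=[N:7]Cc1ccoc1.O=[C:6]=[N:5]Cc1ccoc1`. The step drawn here, read from left to right, is an uncatalysed gas-phase cycloreversion of an isocyanate dimer (a 1,3-diazetidine-2,4-dione). Read across the arrow, N7-C6 breaks and C2-N5 breaks. N7-C2 rises to a double bond, and N5-C6 rises to a double bond. Each half leaves as its own molecule.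

What would you predict from the structures alone? The forecaster reasoned that the ring should open unevenly, with one ring bond going well before the other. It expected the small ring and the carbonyl oxygens to ease that cleavage. The forecaster reasoned that the step should be uphill in electronic energy, since the dimer has amide-like units and the isocyanates would lose them.

Now we need a convention: the level is ωB97M-V/def2-TZVP//B3LYP-D3(BJ)/def2-SVP in the gas phase and the energies are given in electronic energy, unless something else is named; a barrier is counted from the reactant at its lowest located minimum. On that footing the calculation gives a barrier of 39.9 kcal/mol in electronic energy above the reactant at its lowest located minimum at ωB97M-V/def2-TZVP//B3LYP-D3(BJ)/def2-SVP in the gas phase. The blind forecast of 36.0 kcal/mol for the barrier in electronic energy above the reactant at its lowest located minimum at ωB97M-V/def2-TZVP//B3LYP-D3(BJ)/def2-SVP in the gas phase came out 3.9 kcal/mol too low.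

That is one saddle point, and it can be quoted in several ways, so let us go through them patiently. Zero-point energy comes next, with a barrier of 37.4 kcal/mol in electronic energy with zero-point energy above the reactant at its lowest located minimum at ωB97M-V/def2-TZVP//B3LYP-D3(BJ)/def2-SVP in the gas phase. The thermal step brings a barrier of 37.9 kcal/mol in enthalpy above the reactant at its lowest located minimum at ωB97M-V/def2-TZVP//B3LYP-D3(BJ)/def2-SVP in the gas phase. For the harmonic free energy, the value is a barrier of 35.8 kcal/mol in free energy (harmonic, 1 atm) above the reactant at its lowest located minimum at ωB97M-V/def2-TZVP//B3LYP-D3(BJ)/def2-SVP in the gas phase.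

Soft vibrations get a separate treatment. The scheme after Grimme gives each vibration an entropy between that of a harmonic oscillator and that of a free rotor, closer to the rotor the softer the vibration, while zero-point energy and enthalpy stay harmonic. With it, the figure is a barrier of 36.5 kcal/mol in free energy (low modes after Grimme, 1 atm) above the reactant at its lowest located minimum at ωB97M-V/def2-TZVP//B3LYP-D3(BJ)/def2-SVP in the gas phase.

The standard state is the last choice of this kind. The harmonic count then reads as a barrier of 35.8 kcal/mol in free energy (harmonic, 1 M) above the reactant at its lowest located minimum at ωB97M-V/def2-TZVP//B3LYP-D3(BJ)/def2-SVP in the gas phase. The scheme after Grimme, on the same footing, has a barrier of 36.5 kcal/mol in free energy (low modes after Grimme, 1 M) above the reactant at its lowest located minimum at ωB97M-V/def2-TZVP//B3LYP-D3(BJ)/def2-SVP in the gas phase.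

You should also ask where the count begins. The minimum at the reactant end of the path is a starting point of its own. Counted from there, the calculation has a barrier of 39.8 kcal/mol in electronic energy above the minimum at the reactant end of the path at ωB97M-V/def2-TZVP//B3LYP-D3(BJ)/def2-SVP in the gas phase.

Where does the step lead? The path closes with a reaction energy of 12.4 kcal/mol in electronic energy between the minima at the two ends of the path at ωB97M-V/def2-TZVP//B3LYP-D3(BJ)/def2-SVP in the gas phase. A second figure is a reaction energy of 9.2 kcal/mol in electronic energy between the minima at the two ends of the path at B3LYP-D3(BJ)/def2-SVP in the gas phase. Separation brings a reaction energy of 18.8 kcal/mol in electronic energy between the separate, relaxed molecules of the two sides at ωB97M-V/def2-TZVP//B3LYP-D3(BJ)/def2-SVP in the gas phase. The blind forecast of 12.0 kcal/mol for the reaction energy in electronic energy between the separate, relaxed molecules of the two sides at ωB97M-V/def2-TZVP//B3LYP-D3(BJ)/def2-SVP in the gas phase came out 6.8 kcal/mol too low.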